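Note to self: start with what sits on the reacting atoms in `[H]/[C-:9]=[NH+:4]/C#N.O[CH2:2]O>>N#C[NH:4][CH2:9][CH:2](O)O`. The left-hand partner, `[H]/[C-:9]=[NH+:4]/C#N`, is a two-atom carbon-nitrogen unit with a cyano group on its nitrogen end. N4 bears that cyano group and one hydrogen, and C9 bears one hydrogen beside its double bond to N4. As drawn, C9 carries the formal negative charge and N4 the formal positive one. The other partner is methanediol, `O[CH2:2]O`: C2 bears two hydroxyl groups and two hydrogens, and H2 is one of those two hydrogens.

A class means here the same pattern of bonds that form, break or change their order, between the same elements; its members are steps of two public data sets, computed anew.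

Now the step itself. Two bonds form, one breaks, and a fourth bond changes its order. C2-H2 breaks and C9-H2 forms, and H2 passes from C2 to C9. C2-C9 forms in the same step, joining the two molecules through a new carbon-carbon bond. C9-N4 drops to a single bond. No bond of the cyano group changes, and no bond of the hydroxyl groups does either. At the saddle point, C2, C9 and H2 form a three-membered ring, and C9-N4 lies outside that ring. In the product, `N#C[NH:4][CH2:9][CH:2](O)O`, C9 bears two hydrogens, the former H2 among them, and stands between N4 and C2. C2 bears one hydrogen and its two hydroxyl groups. N4 bears its hydrogen and the cyano group, and neither N4 nor C9 carries a formal charge.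

On geometries from B3LYP-D3(BJ)/def2-SVP throughout: electronic energies in the gas phase, with barriers from the separated molecules. +1.5 kcal/mol: by so much this step's barrier moves from M06-2X/def2-TZVP, 14.0 kcal/mol, to ωB97M-V/def2-TZVP, 15.5 kcal/mol. Its class, 48 steps computed alike, has a median of +1.0 kcal/mol for that change, with eight of ten from +0.1 kcal/mol to +1.9 kcal/mol: this step lies inside that span. A next step of this class computed alike: its barrier at M06-2X/def2-TZVP plus the class's median, give or take 0.9 kcal/mol, is what to expect at ωB97M-V/def2-TZVP: it held in eight of ten or more of these steps. On this step itself 14.0 kcal/mol with the median added gives 15.0 kcal/mol, 0.5 kcal/mol from the 15.5 kcal/mol at ωB97M-V/def2-TZVP: within that allowance; without the median added the miss is 1.5 kcal/mol; this step is itself among the 48 steps counted.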